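`O=[C:3]=[CH:4]Cl.c1csc([CH:5]=[O:2])c1>>O=[C:3]1[C@@H:4](Cl)[C@H:5](c2cccs2)[O:2]1`

`O=[C:3]=[CH:4]F.c1csc([CH:5]=[O:2])c1>>O=[C:3]1[C@H:4](F)[C@@H:5](c2cccs2)[O:2]1`

The pair shown is made of two reactions of a single class: from left to right as drawn, a [2+2] cycloaddition of a ketene with a carbonyl compound to a beta-lactone each time.

One atom is swapped between the two drawings: the chloro member has chlorine where the fluoro member has fluorine. The left-hand side of the chloro member holds two separate molecules, chloroketene and an aldehyde with a thiophene ring on C5; the left-hand side of the fluoro member holds fluoroketene and that aldehyde. In each ketene, C3 is the central carbon, double-bonded to C4 and to its own oxygen. In the aldehyde, O2 is double-bonded to C5. The right-hand side of each member is a single molecule, a beta-lactone. Two bonds form in both reactions: C4-C5 joins the ketene to the aldehyde carbon, and C3-O2 joins the ketene to the aldehyde oxygen. C3, C4, C5 and O2 now make up a four-membered ring. Two double bonds of the left-hand side are gone: C4-C3 drops to a single bond, and C5-O2 drops to a single bond. The halogen sits directly on C4, an atom whose bonds change, on both sides of each reaction. On the right-hand side, C4 is a ring carbon bonded to C3 and C5, so the halogen stands on the ring itself.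

The four numbers rest on the structures optimised in the gas phase; right-hand side less left-hand side, taken between the separate, relaxed molecules of the two sides: that is either member's reaction energy; lower means further towards the negative; at 1.0 kcal/mol or less apart, two reaction energies are too close to call; the level B3LYP-D3(BJ)/def2-SVP and electronic energy are common to the four reaction energies.

In the gas phase the chloro member shows a reaction energy of -31.4 kcal/mol, the fluoro member one of -38.0 kcal/mol; the difference comes to 6.6 kcal/mol, and the lower value belongs to the fluoro member.

In a conductor-like polarizable continuum model of toluene, -31.4 kcal/mol is computed as the reaction energy of the chloro member, -38.0 kcal/mol as that of the fluoro member; the fluoro member's reaction energy is the lower of the two, by 6.6 kcal/mol.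

The difference, the fluoro member's reaction energy less the chloro member's, is itself a reaction energy: that of a formal exchange, the fluoro member's reaction run forwards and the chloro member's run backwards.

On going from the gas phase to the conductor-like model of toluene the reaction energy of the chloro member shifts by 0.0 kcal/mol, the one of the fluoro member by 0.0 kcal/mol; the difference is -6.6 kcal/mol both times: unchanged to the tenth.

The count for this class covers 461 pairs built from 357 reactions: signs aside, the median is 0.2 kcal/mol for a reaction energy's shift and 0.2 kcal/mol for a difference's change, and 0.4 kcal/mol bounds the change in eight pairs out of ten; 393 pairs can be ranked in the gas phase, and in the conductor-like model of toluene the ranking is unchanged in 387, reversed in none and lost, as too close, in 6; this pair was itself counted.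

For one more pair from the class, no correction is applied: the difference in the gas phase is taken over in the conductor-like model of toluene, and eight times out of ten that misses by 0.4 kcal/mol or less; of the 393 ranked pairs the ranking survives in 387; single reaction energies are shifted no more than differences in this class: 0.2 kcal/mol against 0.2 kcal/mol in the median; the accuracy of the continuum model is not what these counts test.

The rule holds exactly here: the difference is the same to the tenth at both settings; the ranking is the same both times: the fluoro member lies lower in the gas phase and in the conductor-like model of toluene.

How often such an estimate holds was counted on some computed cases of the class; for further cases it may hold less often.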